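Look at the reactant `[H]/N=[C:3]([O:4]N)/[C:6](C)=[CH:9]/O` and the product `C[C:6](=[C:3]=N)[CH:9](O)[O:4]N` with me, and hear what somebody thought who had only these drawings. The forecaster pictured an aminooxy group shifting from one end of a three-carbon unit to the other. What does the oxygen have to do for that? To the forecaster, O4 would have to bridge C3 and C9 over C6 in a tight ring of four atoms. The forecaster judged such a migration to be electronically disfavoured and expected the barrier to be high. It reasoned that the hydroxyl group on C9 would make that carbon a poor acceptor for an incoming oxygen. It thought that the amino group on O4 would make the oxygen a poorer leaving group, which is probably mistaken, since the nitrogen's inductive pull should, if anything, help the oxygen leave.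

And where would the saddle point sit? The forecaster expected the product to lie above the reactant, since the cumulated unit should cost the conjugation of the reactant. The forecaster concluded that the transition state would therefore look like the product. It expected both partial bonds to be stretched beyond a normal single bond, and it guessed that the new bond would be the slightly shorter one.

Now read the labelled reaction for yourself: `[H]/N=[C:3]([O:4]N)/[C:6](C)=[CH:9]/O>>C[C:6](=[C:3]=N)[CH:9](O)[O:4]N`. Between the two drawings C9-O4 forms and C3-O4 breaks. C6-C9 drops to a single bond, and C3-C6 rises to a double bond. The reacting atoms C3, O4, C9 and C6 make up a ring of four atoms at the saddle point.

What does that ring look like? The calculation gives lengths of 1.97 Å for C9-O4 and 1.84 Å for C3-O4 at the transition state. A word on definitions: the bond orders are of Wiberg's kind, in the IAO basis and the charges are IAO charges, at B3LYP-D3(BJ)/def2-SVP on the data set's geometries. On the two bonds to oxygen, the calculation gives a bond order of 0.41 for C9-O4 at the transition state and a bond order of 0.45 for C3-O4. On how far each has come: C9-O4 has made 42% of its change in bond order, and C3-O4 has made 56% of its change in bond order. For the pair, on average the two forming and breaking bonds stand at 49% of their change in bond order. In the carbon chain the calculation gives a bond order of 1.22 for C6-C9 and a bond order of 1.38 for C3-C6. How is the charge spread? The calculation puts a charge of -0.37 e on O4, with a charge of 0.31 e on C3 and a charge of 0.22 e on C9.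

How high is it? Here you need the convention: energies are given in electronic energy at B3LYP-D3/TZVP in the gas phase, unless something else is named, and a barrier is counted from the reactant as the data set optimised it on its own. The energies are the RGD1 data set's own, at B3LYP-D3/TZVP; the set assigned the saddle point to this reaction with a trained classifier and reports no path followed from it at a DFT level; bond orders and charges are ours, at B3LYP-D3(BJ)/def2-SVP on the data set's geometries. The calculation gives a barrier of 60.5 kcal/mol in electronic energy at B3LYP-D3/TZVP in the gas phase (above the reactant as the data set optimised it on its own). Between the two sides it gives a reaction energy of 18.4 kcal/mol in electronic energy at B3LYP-D3/TZVP in the gas phase (between the molecules of the two sides, each as the data set optimised it on its own). For the way back it gives a reverse barrier of 42.0 kcal/mol in electronic energy at B3LYP-D3/TZVP in the gas phase (above the product as the data set optimised it on its own).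

Now the guesses, one at a time. On the height: the blind forecast of 47.0 kcal/mol for the barrier in electronic energy at B3LYP-D3/TZVP in the gas phase (above the reactant as the data set optimised it on its own) came out 13.5 kcal/mol too low. On the look of the saddle point: the blind forecast that the transition state would be late does not hold: this is a central transition state. On the bond that forms: the blind forecast of 1.95 Å for C9-O4 at the transition state came out 0.02 Å too short, which counts as a hit. On the bond that breaks: the forecast of 2.05 Å for C3-O4 came out 0.21 Å too long.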